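On seeing `Oc1ccc(/[CH:5]=[CH:3]/[CH2:7]OC(=O)/C=C/c2cc(OC)c(O)cc2)cc1OC.O=C1c2c(cccc2)C(=O)[N:6]1[O:1]>>[CH:3](=[CH:5]\c1cc(OC)c(O)cc1)/[CH:7]OC(=O)/C=C/c1ccc(c(OC)c1)O.c1cc2C(=O)[N:6]([OH:1])C(c2cc1)=O`, the forecaster thought of the radical that C7 would become. It reasoned that this radical should spread through the C5-C3 double bond into the aromatic ring. The hydroxyl and methoxy groups on that ring should add further stabilisation. The forecaster argued that the ester oxygen should give only limited help, because its lone pair would be partly tied up by the carbonyl group. It also expected a slight inductive penalty for attack by an electrophilic radical. Even so, the forecaster judged that the extended conjugation should make C7-H7 considerably weaker than an ordinary benzylic bond.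

On the other partner, the forecaster reasoned that H7-O1 should be fairly strong for a nitroxyl-type acceptor, since the two acyl groups would destabilise the radical. The forecaster expected the step to be exothermic. The forecaster pictured an electrophilic oxygen meeting an electron-rich conjugated system, and it expected polar stabilisation at the saddle point. The forecaster argued that such hydrogen transfers should carry an intrinsic cost and that the binding of the two partners must be partly given up. It guessed a value for the electronic barrier from these opposing considerations.

For the geometry, the forecaster reasoned that an exothermic step should give a slightly early transition state. It thought that an even transfer should leave H7-O1 shorter than C7-H7, because a bond from oxygen to hydrogen would naturally be shorter. The forecaster expected C7-H7 to be a little less stretched than in that even case, and it expected H7-O1 to be a little longer.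

This is a hydrogen atom transfer to the phthalimide N-oxyl radical. The neural network potential OrbMol v2 yielded both geometries and energies. The potential was fitted to ωB97M-V with def2-TZVPD. A small network taught on like steps at the potential's target DFT level adjusted the electronic energies and left the geometries unchanged. Values are gas-phase electronic energy, counted from the complex of the two partners. The step faces a 19.8 kcal/mol barrier. The blind guess of 9.0 kcal/mol for the barrier turned out 10.8 kcal/mol too low. The overall energy balance of the step is a -5.9 kcal/mol reaction energy between the path's two minima, with the products together as one complex. Just one starting arrangement and conformer of the partners was followed.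

The geometry comes next. In the drawn structures C7 is bonded to the ester oxygen and to C3, and C5 links C3 to the aromatic ring. Around C7 the carbon frame shows C3-C7 of length 1.49 Å at the path's reactant end, C3-C7 at 1.44 Å at the saddle and C3-C7 at 1.36 Å at the product end of the path. Beyond C3 the chain has C5-C3 of length 1.33 Å in the path's first minimum, C5-C3 at 1.35 Å in the transition state and C5-C3 at 1.40 Å at the path's end.

On the other partner, O1 is bonded to N6, the nitrogen between the two carbonyl groups. Around O1 the computation shows an N6-O1 separation of 1.25 Å in the path's first minimum, N6-O1 at 1.31 Å at the saddle point and N6-O1 at 1.36 Å at the path's end.

The bonds drawn as changing are C7-H7, which breaks, and H7-O1, which forms. The optimised structures give C7-H7 measuring 1.09 Å at the path's start and C7-H7 at 1.28 Å at the saddle point. The forecast of 1.28 Å for C7-H7 was right to the printed digit. The bond that forms appears with H7-O1 measuring 0.98 Å at the product end of the path and H7-O1 at 1.32 Å in the transition state. The guess of 1.26 Å for H7-O1 turned out 0.06 Å too short. Zero-point energy is not part of the electronic energies, while a hydrogen moves in this step.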